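`C[S@@:9](=[O:5])[C:2](C)(C)[CH2:6]C(F)F`

Let us start with what the drawing gives us. S9 carries a methyl group and O5, and S9 is joined to C2. C2 carries two methyl groups and is joined to C6. C6 carries the difluoromethyl group and two hydrogens, and H6 is one of them. Here is the step as drawn: `C[S@@:9](=[O:5])[C:2](C)(C)[CH2:6]C(F)F>>C[S:9][OH:5].C[C:2](C)=[CH:6]C(F)F`. As drawn, from left to right, this step is a sulfoxide syn elimination. Reading across the arrow, H6-C6 breaks, H6-O5 forms, C2-S9 breaks, S9-O5 drops from a double to a single bond, and C6-C2 gains double-bond character.

Now we take up what a forecaster made of these structures. The forecaster reasoned that the two methyl groups on C2 should weaken C2-S9. It reasoned that the fluorines should make H6 more acidic and that this should help its transfer to O5. The forecaster concluded that both features should bring the barrier down somewhat. The forecaster pictured C2-S9 and H6-C6 being traded for a pi bond and H6-O5. It expected the step to be close to thermoneutral, and it expected the trisubstituted alkene to leave it slightly uphill in electronic energy.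

We need a height now, and a height needs its terms. Here the level is ωB97M-V/def2-TZVP//B3LYP-D3(BJ)/def2-SVP in the gas phase, energies are told in electronic energy and a barrier is measured from the reactant at its lowest located minimum, save where something else is named. For the saddle point the calculation gives a barrier of 31.5 kcal/mol above the reactant at its lowest located minimum, in electronic energy at ωB97M-V/def2-TZVP//B3LYP-D3(BJ)/def2-SVP in the gas phase. The blind forecast of 28.0 kcal/mol for the barrier in electronic energy above the reactant at its lowest located minimum at ωB97M-V/def2-TZVP//B3LYP-D3(BJ)/def2-SVP in the gas phase proved 3.5 kcal/mol too low.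

How far does that same saddle point move when we change what we count? With the zero-point term we arrive at a barrier of 27.7 kcal/mol above the reactant at its lowest located minimum, in electronic energy with zero-point energy at ωB97M-V/def2-TZVP//B3LYP-D3(BJ)/def2-SVP in the gas phase. Enthalpy brings us to a barrier of 27.6 kcal/mol above the reactant at its lowest located minimum, in enthalpy at ωB97M-V/def2-TZVP//B3LYP-D3(BJ)/def2-SVP in the gas phase. Free energy comes next, with a barrier of 28.0 kcal/mol above the reactant at its lowest located minimum, in free energy (harmonic, 1 atm) at ωB97M-V/def2-TZVP//B3LYP-D3(BJ)/def2-SVP in the gas phase.

The treatment of low modes after Grimme places each vibration's entropy between that of a harmonic oscillator and that of a free rotor, the softer the vibration the closer to the rotor, while zero-point energy and enthalpy stay harmonic. With the low modes treated that way and the other standard state, we write down a barrier of 27.7 kcal/mol above the reactant at its lowest located minimum, in free energy (low modes after Grimme, 1 M) at ωB97M-V/def2-TZVP//B3LYP-D3(BJ)/def2-SVP in the gas phase.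

Now we keep the geometries and change the level. Keeping the structures of the saddle point and of the minima on both sides as B3LYP-D3(BJ)/def2-SVP gave them, the barrier in electronic energy above the reactant at its lowest located minimum in the gas phase is 19.5 kcal/mol at B3LYP-D3(BJ)/def2-SVP, 22.4 kcal/mol at B3LYP/6-31G(d), 25.7 kcal/mol at M06-2X/6-311+G(d,p), 24.3 kcal/mol at ωB97X-D/def2-SVP and 31.5 kcal/mol at ωB97M-V/def2-TZVP.

Where does the step lead? The path ends with a reaction energy that comes to 10.1 kcal/mol between the minima at the two ends of the path, in electronic energy at ωB97M-V/def2-TZVP//B3LYP-D3(BJ)/def2-SVP in the gas phase. The board then takes a reaction energy that comes to 18.9 kcal/mol between the separate, relaxed molecules of the two sides, in electronic energy at ωB97M-V/def2-TZVP//B3LYP-D3(BJ)/def2-SVP in the gas phase. The blind forecast of 5.0 kcal/mol for the reaction energy in electronic energy between the separate, relaxed molecules of the two sides at ωB97M-V/def2-TZVP//B3LYP-D3(BJ)/def2-SVP in the gas phase proved 13.9 kcal/mol too low.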